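How do I work out which way these two molecules add to each other, and how high each barrier is?

Start with what the drawings show. In `C=C/[CH:7]=[N+:3](\C)[CH2-:9]` the carbon C7 carries a vinyl group and is double-bonded to N3. N3 carries a methyl group and a formal positive charge. Its other carbon neighbour, C9, is a methylene end with a formal negative charge. In `C[Se][CH:4]=[CH2:2]` the double bond joins C4 and C2. C4 carries the methylselenyl group, and C2 is a bare methylene end. Each molecule therefore brings one substituted reacting carbon, C7 or C4, and one unsubstituted reacting carbon, C9 or C2.

Two new bonds must form, and they close a five-membered ring that contains N3. The fork lies in which ends meet. One way, C7-C2 and C9-C4 form, and the substituted carbons end up apart in the ring, as in `C=C[C@H:7]1[CH2:2][C@H:4]([Se]C)[CH2:9][N:3]1C`. The other way, C7-C4 and C9-C2 form, and the substituted carbons end up bonded to each other, as in `C=C[C@H:7]1[C@H:4]([Se]C)[CH2:2][CH2:9][N:3]1C`. On every path C7-N3 drops to a single bond, and so does C4-C2. Each way of joining the ends also comes in an exo and an endo form. The two structures above belong to the exo paths, and the endo paths lead to `C=C[C@@H]1C[C@H]([Se]C)CN1C` and `C=C[C@H]1[C@@H]([Se]C)CCN1C`. That makes four paths, and in each the reacting atoms form a ring of five atoms at the transition state.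

What should the drawings alone lead you to expect? The forecaster reasoned that the selenium lone pair would push electron density onto C2. The forecaster expected that the vinyl group would make C7 the most electrophilic terminus. The forecaster argued that pairing C7 with C2 would suit the electrons and would keep the two substituents off adjacent carbons. The forecaster expected that both paths with the substituted carbons apart would lie below both paths with them bonded. The forecaster thought that an endo approach would cost more than it gained and that exo would lie lower in each pair. The forecaster judged that the endo substituted carbons bonded path would be the highest of the four because the two groups would also be cis on adjacent carbons.

What follows is electronic energy at ωB97M-V/def2-TZVP on geometries from B3LYP-D3(BJ)/def2-SVP in the gas phase wherever nothing else is named, with each barrier counted from the separated molecules. Turning to the four barriers, the blind forecast that the barriers would rise in the order the exo substituted carbons apart path, the endo substituted carbons apart path, the exo substituted carbons bonded path and the endo substituted carbons bonded path does not hold: in rising order of the barrier in electronic energy above the separated molecules at ωB97M-V/def2-TZVP//B3LYP-D3(BJ)/def2-SVP in the gas phase: the endo substituted carbons apart path, -2.3 kcal/mol, and the endo substituted carbons bonded path, -1.4 kcal/mol, and the exo substituted carbons apart path, -1.4 kcal/mol, about the same; the exo substituted carbons bonded path, 0.1 kcal/mol.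

Now take the gaps one at a time. For the two paths with the substituted carbons apart, the barrier in electronic energy above the separated molecules at ωB97M-V/def2-TZVP//B3LYP-D3(BJ)/def2-SVP in the gas phase of the exo substituted carbons apart path and that of the endo substituted carbons apart path lie 0.9 kcal/mol apart, which counts as about the same. The endo substituted carbons apart path and the exo substituted carbons apart path lie too close to name a winner. Within the endo pair, the barrier in electronic energy above the separated molecules at ωB97M-V/def2-TZVP//B3LYP-D3(BJ)/def2-SVP in the gas phase of the endo substituted carbons bonded path and that of the endo substituted carbons apart path lie 0.9 kcal/mol apart, which counts as about the same. Across the fork, the barrier in electronic energy above the separated molecules at ωB97M-V/def2-TZVP//B3LYP-D3(BJ)/def2-SVP in the gas phase of the exo substituted carbons bonded path lies 2.4 kcal/mol above that of the endo substituted carbons apart path.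

Next, look inside the transition states. By bond order is meant the Wiberg bond order in the IAO basis, by charge the IAO charge, at B3LYP-D3(BJ)/def2-SVP. The transition state is early in all four paths. Begin with the exo form of the first way of joining the ends: C7-C2 has made 21% of its change in bond order at the transition state of the exo substituted carbons apart path, and C9-C4 has made 22% of its change in bond order. C9-C4 and C7-C2 are about equally far along at the transition state of the exo substituted carbons apart path. The endo form comes next: C7-C2 has made 21% of its change in bond order at the transition state of the endo substituted carbons apart path, and C9-C4 has made 23% of its change in bond order. At the transition state of the endo substituted carbons apart path, C9-C4 and C7-C2 are about equally far along. The new bonds carry other labels across the fork. There, C7-C4 has made 19% of its change in bond order at the transition state of the exo substituted carbons bonded path, and C9-C2 has made 30% of its change in bond order. In the endo form, C7-C4 has made 19% of its change in bond order at the transition state of the endo substituted carbons bonded path, and C9-C2 has made 29% of its change in bond order.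

Charges can be compared across the fork as well. The two ends of the nitrogen molecule carry -0.11 e on C7 at the transition state of the exo substituted carbons apart path and -0.27 e on C9. The two carbons of the selenium molecule carry -0.30 e on C2 and -0.30 e on C4. With the other pairing of the ends, the nitrogen molecule carries -0.12 e on C7 at the transition state of the exo substituted carbons bonded path and -0.26 e on C9. The selenium molecule carries -0.31 e on C4 and -0.31 e on C2.

Each saddle point also carries a second barrier value. For the endo pair, the calculation has a -4.1 kcal/mol barrier in electronic energy above the separated molecules at B3LYP-D3(BJ)/def2-SVP in the gas phase on the endo substituted carbons apart path. Beside it stands a -4.0 kcal/mol barrier in electronic energy above the separated molecules at B3LYP-D3(BJ)/def2-SVP in the gas phase on the endo substituted carbons bonded path. The exo pair shows a -2.8 kcal/mol barrier in electronic energy above the separated molecules at B3LYP-D3(BJ)/def2-SVP in the gas phase on the exo substituted carbons bonded path. Its partner has a -2.7 kcal/mol barrier in electronic energy above the separated molecules at B3LYP-D3(BJ)/def2-SVP in the gas phase on the exo substituted carbons apart path.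

Last come the products of the four paths. In rising order of the reaction energy in electronic energy between the separate, relaxed molecules of the two sides at ωB97M-V/def2-TZVP//B3LYP-D3(BJ)/def2-SVP in the gas phase: the exo substituted carbons bonded path, -69.6 kcal/mol, and the endo substituted carbons apart path, -69.5 kcal/mol, and the exo substituted carbons apart path, -69.4 kcal/mol, about the same; the endo substituted carbons bonded path, -67.3 kcal/mol.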